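Which bonds change in the step `COC(=O)C[c:4]1[n:5][n:7](C)[c:9](=O)[o:6]1>>COC(=O)C[C:4]#[N+:5][N-:7]C.O=[C:9]=[O:6]`, and what stands at its reacting atoms? The step drawn here, read from left to right, is a loss of carbon dioxide from a 1,3,4-oxadiazol-2(3H)-one to a nitrile imine. The bonds to break are C4-O6 and N7-C9; no new bond has to be made between atoms that were apart. In `COC(=O)C[c:4]1[n:5][n:7](C)[c:9](=O)[o:6]1` these two bonds belong to a five-membered ring, which runs C4, N5, N7, C9, O6 and closes back on C4. C4 carries a methylene group, and that methylene carries the methyl ester group. N7 bears a methyl group, and C9 bears a carbonyl oxygen outside the ring. C4-N5 is drawn double in the ring and triple in `C[N-:7][N+:5]#[C:4]CC(=O)OC`. C9-O6 rises to a double bond, and C9 with its two oxygens leaves as `O=C=O`. The open chain of the other product runs from the ester group through the methylene to C4, then N5, then N7, the end of the chain with its methyl group. N5 has a formal positive charge there and N7 a formal negative charge. C4 has two neighbours in that chain, the methylene carbon and N5. The barriers told here are electronic energies, all at B3LYP-D3(BJ)/def2-SVP; every barrier is taken from the reactant at its lowest located minimum; every structure stays as optimised in the gas phase; a solvent model changes the energy alone. The barrier of this step is 56.3 kcal/mol in the gas phase, 54.5 kcal/mol in a conductor-like polarizable continuum model of toluene; the shift with the change of medium is -1.8 kcal/mol. Looking at all 111 counted steps of this class, this change of medium moves the barrier by -2.1 kcal/mol in the median; -2.8 kcal/mol to -1.4 kcal/mol covers eight of ten steps; this step belongs to those counted and lies within that span. Turning to a further step of this class, the barrier in the gas phase less 2.1 kcal/mol serves as the estimate of the one in the conductor-like model of toluene; the margin on that is 0.7 kcal/mol, the span's greatest distance from the median; the margin is as wide as the shift scatters in the class and says nothing of a model's accuracy. On the present step 56.3 kcal/mol less 2.1 kcal/mol comes out at 54.2 kcal/mol, while the conductor-like model of toluene gives 54.5 kcal/mol, a distance of 0.3 kcal/mol, inside the margin; without the 2.1 kcal/mol of the rule the gap is 1.8 kcal/mol.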